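`O=[C:4]1[O:8][CH2:3][C@H:7]1OC(F)(F)F>>O=[C:4]=[O:8].FC(F)(F)O[CH:7]=[CH2:3]`

`O=[C:4]1[O:8][CH2:3][C@H:7]1C(F)(F)F>>O=[C:4]=[O:8].FC(F)(F)[CH:7]=[CH2:3]`

The two reactions drawn here belong to one class: read from left to right, each is a loss of carbon dioxide from a beta-lactone ([2+2] cycloreversion to an alkene).

The trifluoromethoxy member and the trifluoromethyl member share one four-membered ring, in which the carbonyl carbon C4, the ring oxygen O8, the methylene carbon C3 and the methine carbon C7 are joined in that sequence, with C7 closing back onto C4. C4 also carries the exocyclic carbonyl oxygen, which makes the ring a cyclic ester. C3 bears two hydrogens, and C7 bears one hydrogen and is a stereocentre. In both reactions, two opposite bonds of the ring break: C7-C4 and C3-O8. The drawn products also show C7-C3 rising to a double bond and O8-C4 rising to a double bond. The ring thus divides into two pairs of atoms. C4 and O8 depart with the exocyclic oxygen as carbon dioxide, the same product in both reactions, while C7 and C3 remain as the alkene. The one group that changes stands outside the ring, directly on C7, an atom that loses a bond. In the trifluoromethoxy member, it is attached through its oxygen; in the trifluoromethyl member, through its carbon. The alkene keeps this group on C7, and C3 becomes its terminal methylene end.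

Both levels are asked on one set of geometries, optimised at B3LYP-D3(BJ)/def2-SVP; the kind of energy and the medium stay the same throughout: electronic energy, in the gas phase; which barrier is the lower is said only for gaps over 1.0 kcal/mol; the zero of both barriers is the reactant at its lowest located minimum.

At B3LYP/def2-SVP the barrier is 44.4 kcal/mol for the trifluoromethoxy member and 40.4 kcal/mol for the trifluoromethyl member: the trifluoromethyl member has the lower one, by 4.0 kcal/mol.

The trifluoromethoxy member's barrier stands at 43.1 kcal/mol and the trifluoromethyl member's at 39.9 kcal/mol at B3LYP-D3(BJ)/def2-SVP: the two lie 3.2 kcal/mol apart, and the trifluoromethyl member has the lower barrier.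

The trifluoromethoxy member's barrier moves by -1.3 kcal/mol from B3LYP/def2-SVP to B3LYP-D3(BJ)/def2-SVP, the trifluoromethyl member's by -0.5 kcal/mol; with its sign, as the trifluoromethyl member's barrier less the trifluoromethoxy member's, the gap reads -4.0 kcal/mol and then -3.2 kcal/mol: a move of 0.8 kcal/mol.

Taking the counted pairs of the class together, 196 pairs of 106 reactions, the median size of a barrier's move is 0.7 kcal/mol, that of a gap's move 0.2 kcal/mol; 0.4 kcal/mol or less holds for eight of ten gaps; the order that is called at B3LYP/def2-SVP, in 147 pairs, stands at B3LYP-D3(BJ)/def2-SVP in 144, is turned round in none and is too close to call in 3; this pair is one of those counted.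

Where a further pair of the class comes in, the estimate of the gap at B3LYP-D3(BJ)/def2-SVP is the gap at B3LYP/def2-SVP, to within 0.4 kcal/mol in eight cases of ten; the barriers themselves move at least twice as far: 0.7 kcal/mol in the median against 0.2 kcal/mol; none of these numbers says how accurate either level is.

This pair's gap moves by 0.8 kcal/mol, beyond the 0.4 kcal/mol that eight of ten keep; and the order stands: the lower barrier is the trifluoromethyl member's at B3LYP/def2-SVP and at B3LYP-D3(BJ)/def2-SVP.

How often such an estimate holds was counted on some computed cases of the class; for further cases it may hold less often.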